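`C1COC([C:7](C2OCCO2)=[CH:5][CH2:4][N:3]=[N+:6]=[N-:9])O1>>C1COC([C:7](C2OCCO2)([N:9]=[N+:6]=[N-:3])[CH:5]=[CH2:4])O1`

`CC[C:7](CC)=[CH:5][CH2:4][N:3]=[N+:6]=[N-:9]>>CC[C:7](CC)([CH:5]=[CH2:4])[N:9]=[N+:6]=[N-:3]`

Each of the two reactions drawn here, read from left to right, is a [3,3]-sigmatropic shift of an allylic azide (Winstein rearrangement).

The one change between the two structures lies in the pair of identical groups on C7: the 1,3-dioxolan-2-yl member carries two 1,3-dioxolan-2-yl groups there, and the ethyl member carries two ethyl groups. Each of the oxygen-containing rings has five atoms, three carbons and two oxygens, and is attached through the carbon that stands between its two oxygens. Each ethyl group is attached through its methylene carbon. The remainder of the two reactants is identical. C7 is joined by a double bond to C5, which bears one hydrogen and is bonded to the methylene carbon C4. C4 carries the azide group, a chain of three nitrogens with N3 attached to C4, N6 in the centre and N9 at the free end. In both reactions the bond N9-C7 forms and the bond N3-C4 breaks. In the same step, C5-C7 drops to a single bond and C4-C5 rises to a double bond. The varied groups stand directly on C7, an atom that gains a bond, and they remain there in the products. In each product, C7 is bonded to N9, to C5 and to the two varied groups, N3 is the free end of the azide group, and C5 and C4 make up a terminal vinyl group.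

One set of geometries, from B3LYP-D3(BJ)/def2-SVP, serves both levels; a gap is called only where it is larger than 1.0 kcal/mol; the barriers are given in electronic energy, in the gas phase; the zero of both barriers is the reactant at its lowest located minimum.

The barriers at M06-2X/def2-TZVP are 27.5 kcal/mol for the 1,3-dioxolan-2-yl member and 25.4 kcal/mol for the ethyl member: the two lie 2.1 kcal/mol apart, and the ethyl member has the lower barrier.

At ωB97M-V/def2-TZVP the calculation gives 26.8 kcal/mol for the 1,3-dioxolan-2-yl member and 25.0 kcal/mol for the ethyl member, a gap of 1.8 kcal/mol with the ethyl member as the lower.

Going from M06-2X/def2-TZVP to ωB97M-V/def2-TZVP, the barrier of the 1,3-dioxolan-2-yl member moves by -0.7 kcal/mol, that of the ethyl member by -0.4 kcal/mol; the gap between the two, counted as the ethyl member's barrier less the 1,3-dioxolan-2-yl member's, changes from -2.1 kcal/mol to -1.8 kcal/mol, by 0.3 kcal/mol.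

Taking the counted pairs of the class together, 106 pairs of 82 reactions, the same change of level moves a barrier by 0.9 kcal/mol in the median and a pair's gap by 0.3 kcal/mol, sizes without sign; eight of ten gaps move by 0.4 kcal/mol or less; 88 of the pairs have a gap that is called at M06-2X/def2-TZVP: at ωB97M-V/def2-TZVP the order is kept in 88 of these, turned round in none and too close to call in none; this pair is among those counted.

As for a further pair of this class, what the gap is at M06-2X/def2-TZVP serves as the estimate at ωB97M-V/def2-TZVP, and eight of ten stay within 0.4 kcal/mol of that; against a gap's 0.3 kcal/mol, a barrier's own median move is 0.9 kcal/mol: twice as much or more; how true either level is lies outside these numbers.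

This pair's own move of the gap, 0.3 kcal/mol, lies within the 0.4 kcal/mol that covers eight cases of ten; the pair's order holds: the ethyl member has the lower barrier at M06-2X/def2-TZVP and at ωB97M-V/def2-TZVP.

How often such an estimate holds was counted on some computed cases of the class; for further cases it may hold less often.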